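A forecaster working blind has the structures of the reaction, the bonds that change, the level and the medium; it has no number of the calculation at all. The reaction as drawn is `CC(=O)O[C:2]([CH:1]=[CH2:3])=[CH2:6].N#C[C:8](C#N)=[CH2:4]>>CC(=O)O[C:2]1=[CH:1][CH2:3][C:8](C#N)(C#N)[CH2:4][CH2:6]1`. As drawn, from left to right, this step is a Diels-Alder reaction. Partner A is `[CH2:3]=[CH:1][C:2](=[CH2:6])OC(C)=O`, which bears C1, C2, C3 and C6, and partner B is `[CH2:4]=[C:8](C#N)C#N`, which bears C4 and C8.

The drawing alone settles the connections. C2 bears the ester group through its oxygen, and C8 bears two cyano groups. Two bonds form, C3-C8 and C6-C4, and a six-membered ring closes. C3-C1, C2-C6 and C8-C4 drop to single bonds, and C1-C2 rises to a double bond, so the ester group ends up on a ring carbon of the new alkene.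

From these structures the forecaster reasoned that the ester oxygen on C2 would push electron density into the diene, with the strongest effect at C6. The two cyano groups on C8 were expected to pull density out of the alkene and to leave C4 as the electron-poor end. The main interaction should then be the attack of C6 on C4, and that bond should be the advanced one at the transition state. The forecaster expected C3-C8 to stay long and to trail C6-C4, since it would be needed mainly to complete the ring. The forecaster reasoned that a strongly activated alkene and a donor-substituted diene would ease this step. The forecaster concluded that a strongly exothermic step would have an early transition state.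

Turning to the calculation, the saddle point has C6-C4 measuring 1.97 Å at the transition state. The forecast of 2.05 Å for C6-C4 came out 0.08 Å too long, which counts as a hit. The second forming bond has C3-C8 measuring 2.79 Å. The forecast of 2.65 Å for C3-C8 came out 0.14 Å too short, which counts as a hit. The far end of the path, the finished ring, has C6-C4 measuring 1.54 Å at the product end of the path and C3-C8 measuring 1.58 Å.

How far have the bonds come? The bond orders are of Wiberg's kind, in the IAO basis and the charges are IAO charges, at B3LYP-D3(BJ)/def2-SVP. The saddle point carries a bond order of 0.51 for C6-C4 at the transition state and a bond order of 0.14 for C3-C8. The carbon-carbon double bonds of the drawing stand there with a bond order of 1.68 for C3-C1, a bond order of 1.38 for C2-C6 and a bond order of 1.34 for C8-C4. Drawn as a single bond in partner A, C1-C2 has a bond order of 1.25 for C1-C2. C6-C4 has made 51% of its change in bond order, and C3-C8 has made 15% of its change in bond order. The two forming bonds have made 33% of their change in bond order on average, and the structure has a synchronicity of 0.45 at the transition state. Along the path the bonds change in one stage, and along the path C6-C4 changes before C3-C8. The blind forecast that the transition state would be early holds: the transition state is early.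

Next comes the traffic of electrons between the two molecules. At the saddle point, partner A has given up 0.25 e of charge at the transition state, and partner B has taken up 0.25 e of charge at the transition state. The frontier orbitals involved in that flow include the HOMO of partner A at -6.5 eV at B3LYP-D3(BJ)/def2-SVP and the LUMO of partner B at -3.0 eV at B3LYP-D3(BJ)/def2-SVP. The gap from the HOMO of partner B to the LUMO of partner A at B3LYP-D3(BJ)/def2-SVP, 7.5 eV, is larger than the gap from the HOMO of partner A to the LUMO of partner B at B3LYP-D3(BJ)/def2-SVP, 3.5 eV.

The energies close the account. What follows is electronic energy at ωB97M-V/def2-TZVP on geometries from B3LYP-D3(BJ)/def2-SVP in the gas phase, with each barrier counted from the separated molecules, wherever nothing else is named. For the whole step the calculation finds a reaction energy of -49.9 kcal/mol in electronic energy between the separate, relaxed molecules of the two sides at ωB97M-V/def2-TZVP//B3LYP-D3(BJ)/def2-SVP in the gas phase. Bending the two molecules into their saddle-point shapes has its price. The electronic distortion energy of partner A at B3LYP-D3(BJ)/def2-SVP in the gas phase, 16.2 kcal/mol, is larger than that of partner B, 10.0 kcal/mol. Against that stands an electronic interaction energy of -21.9 kcal/mol between the two distorted partners at the transition state at B3LYP-D3(BJ)/def2-SVP in the gas phase. The geometry calculation itself yields a barrier that comes to 4.4 kcal/mol in electronic energy above the separated molecules at B3LYP-D3(BJ)/def2-SVP in the gas phase. The final figure for the climb is a barrier that comes to 11.4 kcal/mol in electronic energy above the separated molecules at ωB97M-V/def2-TZVP//B3LYP-D3(BJ)/def2-SVP in the gas phase. The blind forecast of 12.0 kcal/mol for the barrier in electronic energy above the separated molecules at ωB97M-V/def2-TZVP//B3LYP-D3(BJ)/def2-SVP in the gas phase came out 0.6 kcal/mol too high, which counts as a hit.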